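`C[C@H:7]1[N:8]=[N:4][CH2:1][CH:6]=[C:5]1C(=O)C(F)(F)F>>C/[CH:7]=[C:5](/C(=O)C(F)(F)F)[CH:6]=[CH2:1].[N:8]#[N:4]`

`C[Si](C)(C)C[C:5]1=[CH:6][CH2:1][N:4]=[N:8][C@H:7]1C>>C[Si](C)(C)C/[C:5](=[CH:7]/C)[CH:6]=[CH2:1].[N:8]#[N:4]`

As drawn, from left to right, either reaction is a retro-Diels-Alder loss of dinitrogen from a 3,6-dihydropyridazine to a diene.

The trifluoroacetyl member and the (trimethylsilyl)methyl member share one six-membered ring, made up of C7, N8, N4, C1, C6 and C5. In this ring, N8 and N4 are joined by a double bond, a second double bond links C5 and C6, C1 is a methylene carbon, and C7 carries a hydrogen and a methyl group. In both members, C7-N8 and C1-N4 break, and no bond forms between atoms that were unbonded. C7-C5 rises to a double bond, C6-C1 rises to a double bond, C5-C6 drops to a single bond, and N4-N8 becomes the triple bond of dinitrogen. The one group that is changed stands on C5: the trifluoroacetyl member has a trifluoroacetyl group there, joined through its carbonyl carbon, and the (trimethylsilyl)methyl member has a (trimethylsilyl)methyl group, joined through its methylene carbon. C5 is a ring carbon whose two ring bonds change order, and it stands next to C7, one end of the breaking bond C7-N8. The products are dinitrogen and an open-chain diene that bears the changed group on C5 and the methyl group on C7.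

Both levels are asked on one set of geometries, optimised at B3LYP-D3(BJ)/def2-SVP; either member's barrier starts from the reactant at its lowest located minimum; which barrier is the lower is said only for gaps over 1.0 kcal/mol; the kind of energy and the medium stay the same throughout: electronic energy, in the gas phase. At B3LYP-D3(BJ)/def2-SVP the calculation gives 10.7 kcal/mol for the trifluoroacetyl member and 13.0 kcal/mol for the (trimethylsilyl)methyl member; the gap is 2.3 kcal/mol, and the lower barrier is the trifluoroacetyl member's. The barriers at B3LYP-D3(BJ)/def2-TZVP are 9.1 kcal/mol for the trifluoroacetyl member and 11.6 kcal/mol for the (trimethylsilyl)methyl member; the gap is 2.5 kcal/mol, and the lower barrier is the trifluoroacetyl member's. The change from B3LYP-D3(BJ)/def2-SVP to B3LYP-D3(BJ)/def2-TZVP moves the trifluoroacetyl member's barrier by -1.6 kcal/mol and the (trimethylsilyl)methyl member's by -1.4 kcal/mol; the (trimethylsilyl)methyl member's barrier less the trifluoroacetyl member's makes a gap of +2.3 kcal/mol before the change and of +2.5 kcal/mol after, a move of 0.2 kcal/mol. Over 315 counted pairs, made of 253 reactions of this class, the median size of a barrier's move is 1.6 kcal/mol, that of a gap's move 0.3 kcal/mol; 0.7 kcal/mol or less holds for eight of ten gaps; counted over the 144 pairs whose gap is called at B3LYP-D3(BJ)/def2-SVP: the same order at B3LYP-D3(BJ)/def2-TZVP in 123, the other order in none, too close to call in 21; the count holds this pair too. For a further pair of this class, the gap at B3LYP-D3(BJ)/def2-TZVP is usually found within 0.7 kcal/mol of the gap at B3LYP-D3(BJ)/def2-SVP; a barrier by itself moves by 1.6 kcal/mol in the median, at least twice as far as a gap (0.3 kcal/mol); these numbers leave aside how near either level comes to the truth. Worked on this pair: a move of 0.2 kcal/mol, within the 0.7 kcal/mol that eight of ten keep; the pair's order holds: the trifluoroacetyl member has the lower barrier at B3LYP-D3(BJ)/def2-SVP and at B3LYP-D3(BJ)/def2-TZVP.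

How often such an estimate holds was counted on some computed cases of the class; for further cases it may hold less often.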